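`O=[C:5]([N:9]=[N+:7]=[N-:3])[CH:1]1CCC1>>[N:3]#[N:7].O=[C:5]=[N:9][CH:1]1CCC1`

`O=[C:5]([N:9]=[N+:7]=[N-:3])[CH:1]1CC1>>[N:3]#[N:7].O=[C:5]=[N:9][CH:1]1CC1`

The pair shown is made of two reactions of a single class: from left to right as drawn, a Curtius rearrangement each time.

The single change between the two structures is the ring that holds C1: the cyclobutyl member has a four-membered carbon ring, the cyclopropyl member a three-membered one. On the left-hand side of each reaction stands one molecule, an acyl azide, in which C5 carries the carbonyl oxygen, the ring through C1, and the azide chain N9-N7-N3. On the right-hand side stand two molecules: dinitrogen, made of N3 and N7, and an isocyanate, in which N9 joins C5 to the ring. In both reactions a new bond C1-N9 forms, C1-C5 breaks and N9-N7 breaks; C5-N9 rises to a double bond, and N7-N3 is a triple bond on the right-hand side. The changed ring sits on C5 on the left-hand side and on N9 on the right-hand side. Its atom C1 is itself an atom whose bonds change; the remaining ring carbons lie next to C1 or further off.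

One definition serves both members: right-hand side less left-hand side, taken between the separate, relaxed molecules of the two sides; gas phase and electronic energy are common to the four reaction energies; two reaction energies within 1.0 kcal/mol of each other are too close to call; otherwise the more negative one is named as the lower; structures are not part of the comparison: reactants and products are those optimised at B3LYP-D3(BJ)/def2-SVP for both levels.

The reaction energies at B3LYP-D3(BJ)/def2-SVP are -44.9 kcal/mol (the cyclobutyl member) and -39.7 kcal/mol (the cyclopropyl member): a difference of 5.2 kcal/mol, and the cyclobutyl member lies lower.

Taken at ωB97M-V/def2-TZVP, the reaction energy is -53.8 kcal/mol in the cyclobutyl member's case and -48.4 kcal/mol in the cyclopropyl member's; the two differ by 5.4 kcal/mol, with the cyclobutyl member the lower.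

The difference, the cyclopropyl member's reaction energy less the cyclobutyl member's, is itself a reaction energy: that of a formal exchange, the cyclopropyl member's reaction run forwards and the cyclobutyl member's run backwards.

As the level changes, the cyclobutyl member's reaction energy shifts by -8.9 kcal/mol, the cyclopropyl member's by -8.7 kcal/mol; the difference reads +5.2 kcal/mol at B3LYP-D3(BJ)/def2-SVP and +5.4 kcal/mol at ωB97M-V/def2-TZVP and so changes by 0.2 kcal/mol.

In this class, where 297 pairs of 203 reactions are counted, one reaction energy shifts by 9.1 kcal/mol and a pair's difference by 0.2 kcal/mol (median sizes); in eight pairs out of ten the difference changes by 0.5 kcal/mol at most; ranking is possible at B3LYP-D3(BJ)/def2-SVP for 148 pairs: at ωB97M-V/def2-TZVP the ranking comes out the same in 135, opposite in none, too close to call in 13; this pair was itself counted.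

If a further pair from the class is to be judged, no correction is applied: the difference at B3LYP-D3(BJ)/def2-SVP is taken over at ωB97M-V/def2-TZVP, and eight times out of ten that misses by 0.5 kcal/mol or less; in 135 of the 148 ranked pairs the lower member stays the same; for a single reaction energy the median shift is 9.1 kcal/mol, two times the difference's 0.2 kcal/mol or more; whether either level is right in itself, these counts do not say.

Held against that rule, this pair's difference changes by 0.2 kcal/mol, within the rule's 0.5 kcal/mol; the ranking is the same both times: the cyclobutyl member lies lower at B3LYP-D3(BJ)/def2-SVP and at ωB97M-V/def2-TZVP.

How often such an estimate holds was counted on some computed cases of the class; for further cases it may hold less often.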